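Look at the reactant, `O[N:1](/[N:6]=[N:2]\[H])[CH3:9]`, and read off what sits where. N1 is the nitrogen in the middle of things: it carries a hydroxyl group, the methyl carbon C9, and a single bond to N6. N6 is doubly bonded to N2, and N2 is the chain's terminal nitrogen, bearing H2. Now look at the products, `[CH4:9]` and `O[N:1]=[N+:6]=[N-:2]`. What has changed between the two drawings? The methyl group has left N1 and holds H2, giving methane, while the three nitrogens remain as a chain with the hydroxyl group on N1.

So list the bonds. C9-N1 breaks. N2-H2 breaks. C9-H2 forms. You can count the atoms involved: C9, N1, N6, N2 and H2 form a ring of five atoms at the transition state. The hydroxyl group is a neighbour on N1 and keeps its place in both drawings.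

That leaves you with questions the drawings cannot answer. How far apart are the methyl carbon and N1 at the saddle point? Where does H2 sit between N2 and C9? Which of the changing bonds has come further?

The saddle point and the energies are the RGD1 data set's: electronic energies at B3LYP-D3/TZVP in the gas phase, each side as the set optimised it, each molecule on its own. The set assigned the saddle point to this reaction with a trained classifier and reports no path followed from it at a DFT level. Bond orders (Wiberg, IAO basis) and IAO charges are ours, at B3LYP-D3(BJ)/def2-SVP on the set's geometries.

Take the geometry to begin with. The optimised saddle point has C9-H2 at 1.49 Å and N2-H2 at 1.21 Å and C9-N1 at 2.23 Å at the transition state. Lengths of different kinds of bond are awkward to set against each other, so turn to bond orders. For the two bonds to the methyl carbon the calculation finds a bond order of 0.38 for C9-N1 and a bond order of 0.37 for C9-H2. What about the bond that holds H2 to nitrogen? Here the bond order of C9-N1 at the transition state, 0.38, is smaller than that of N2-H2, 0.57.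

How much of its own change has each bond made? For the carbon-nitrogen bond, C9-N1 has made 61% of its change in bond order at the transition state. For the hydrogen's two bonds, N2-H2 has made 38% of its change in bond order, and C9-H2 has made 38% of its change in bond order. On the methyl carbon's two bonds: C9-N1 is further along than C9-H2 at the transition state. And the nitrogen chain? Its terminal link shows a bond order of 1.95 for N6-N2 at the transition state.

Does this picture look like the reactant or like the products? On the whole, the three forming and breaking bonds have made 45% of their change in bond order on average at the transition state, and the saddle point is central.

Now you can ask about energy. How high is the climb? The computed result is a barrier above the reactant that comes to 60.9 kcal/mol. How do the two sides compare? Methane and its partner give a reaction energy that comes to 6.8 kcal/mol. For the way back you have a reverse barrier above the separate products that comes to 54.0 kcal/mol.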